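`CCC[N+:7](=[CH2:1])[C-:9](C(C)=O)[C:8](C)=[O:4]`

A: Start with what sits on the reacting atoms. N7 carries a propyl group, the methylene end C1 through a double bond, and C9. C9 carries two acetyl groups, and one of them holds C8 with its carbonyl oxygen O4 and a methyl group.

B: Put the whole step down as drawn.

A: The reaction is `CCC[N+:7](=[CH2:1])[C-:9](C(C)=O)[C:8](C)=[O:4]>>CCC[N:7]1[CH2:1][O:4][C:8](C)=[C:9]1C(C)=O`.

B: Where do the formal charges stand in the reactant?

A: The positive one is on N7 and the negative one on C9, so the two charges stand on neighbouring atoms.

B: Which atoms can meet in this chain?

A: Count along it: C1, N7, C9, C8, O4. That makes five atoms, so a bond between the two ends closes a five-membered ring.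

B: Does the product carry that ring?

A: Yes. In `CCC[N:7]1[CH2:1][O:4][C:8](C)=[C:9]1C(C)=O` C1 is bonded to N7 and to O4, and C8 and C9 are joined by a double bond. The propyl group stays on N7, the methyl group stays on C8, and the second acetyl group stays on C9. The product has no formal charges.

B: What is the count of bonds?

A: One bond forms and none breaks. The other changes are changes of order within the chain.

B: What shape does the transition state take?

A: In the transition state the carbonyl of the second acetyl group is s-cis to the forming C8-C9 double bond.

B: And how high is the barrier to the ring?

A: Each number in a solvent rests on single points at the gas-phase geometries, in electronic energy at B3LYP-D3(BJ)/def2-SVP, and is set against the gas phase; the barrier is counted from the minimum at the reactant end of the path; up to 0.5 kcal/mol counts as about the same. For the closure between C1 and O4, the calculation finds a barrier of 1.8 kcal/mol in the gas phase.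

B: In acetonitrile the conductor-like model raises the barrier by 2.5 kcal/mol and SMD raises it by 2.2 kcal/mol.

A: In toluene the conductor-like model raises the barrier by 1.3 kcal/mol and SMD raises it by 1.0 kcal/mol.

B: In the conductor-like model the barrier comes out 1.2 kcal/mol higher in acetonitrile than in toluene.

A: The charges are IAO charges.

B: The labelled atoms are the methylene carbon C1, the nitrogen N7, the carbon C9 with the formal negative charge, the carbonyl carbon C8 and the carbonyl oxygen O4; at them C1-O4 forms, C9-C8 rises to a double bond, N7-C1 drops to a single bond and C8-O4 drops to a single bond.

A: The labelled atoms bear 0.11 e less charge, whatever its sign, at the transition state than at the reactant end of the path.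

B: Take 100 steps computed alike whose labelled atoms bear over 0.10 e less charge, signs aside, at the transition state: acetonitrile in the conductor-like model lowers the barrier in 31 of them, leaves it about the same in 35 and raises it in 34; this step is among the 34 with the higher barrier; in SMD acetonitrile raises this step's barrier.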